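`C[C@@H:1](C(F)(F)F)[CH2:8][N+:9](C)(C)[O-:3]`

Methyl and trifluoromethyl groups sit on C1, the carbon next to the methylene carbon C8 that bears the nitrogen N9 of the amine oxide, in `C[C@@H:1](C(F)(F)F)[CH2:8][N+:9](C)(C)[O-:3]>>C[C:1](C(F)(F)F)=[CH2:8].C[N:9](C)[OH:3]`. As drawn, from left to right, this step is a Cope elimination. The reactant, `C[C@H:1]([CH2:8][N+:9](C)(C)[O-:3])C(F)(F)F`, has H1 as the fourth substituent on C1, which is a stereocentre as drawn. N9 carries two methyl groups and O3 beside C8; the drawing gives N9 a formal positive charge and O3 a formal negative charge. The C8-N9 bond breaks. H1 passes from C1 to O3: the H1-C1 bond breaks and the H1-O3 bond forms. C1-C8 rises to a double bond. One molecule gives two, each drawn without formal charges: the alkene `[CH2:8]=[C:1](C)C(F)(F)F`, with C8 as its methylene end and no stereocentre at C1, and the hydroxylamine `C[N:9](C)[OH:3]`, in which O3 carries the former H1 and N9 is a neutral nitrogen. A barrier is counted from the reactant at its lowest located minimum; no structure was relaxed in a solvent model: each such model acts on the gas-phase geometries as they are; all barriers rest on electronic energies from B3LYP-D3(BJ)/def2-SVP. The barrier of this step is 15.8 kcal/mol in the gas phase, 19.5 kcal/mol in a conductor-like polarizable continuum model of acetonitrile: a change of +3.7 kcal/mol. Looking at all 73 counted steps of this class, the median of the shifts is +4.5 kcal/mol, and +2.5 kcal/mol to +5.5 kcal/mol is the span of eight in ten; this step belongs to those counted and lies within that span. With a further step of the class in view, the class's rule gives that step's barrier in the conductor-like model of acetonitrile as the one in the gas phase plus 4.5 kcal/mol, in most cases within 2.0 kcal/mol, the farthest that the span runs from its median; the margin is on the shift alone, not on how true the continuum model is. This step's barrier by the rule is 15.8 kcal/mol plus 4.5 kcal/mol, which is 20.3 kcal/mol, and the calculation in the conductor-like model of acetonitrile has 19.5 kcal/mol, a distance of 0.8 kcal/mol, inside the margin; with nothing added the gap would be 3.7 kcal/mol.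

How often such an estimate holds was counted on some computed cases of the class; for further cases it may hold less often.

On the same geometries the more reliable ωB97M-V/def2-TZVP gives this step a gas-phase barrier of 23.5 kcal/mol.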